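`c1cc([C@@H:7]([F:3])[CH2:5][SiH3:6])ccn1>>[F:3][SiH3:6].c1cc([CH:7]=[CH2:5])ccn1`

`c1ccc([C@H:7]([F:3])[CH2:5][SiH3:6])nc1>>[F:3][SiH3:6].c1ccc([CH:7]=[CH2:5])nc1`

Each of the two reactions drawn here, read from left to right, is a four-centre beta-elimination of a 2-substituted ethylsilane.

The 4-pyridyl member and the 2-pyridyl member share one working chain. C5 is a methylene carbon bound to Si6, a silicon that also carries three hydrogens. Its neighbour C7 carries F3, one hydrogen and a pyridine ring. That ring has six atoms, one of them nitrogen.

In both reactions one bond forms, Si6-F3, and two break, Si6-C5 and C7-F3. Fluorine passes from carbon to silicon, and silicon parts from the chain. C5-C7 rises to a double bond.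

The one thing changed from member to member is the group on C7, and the change lies in how the pyridine ring is attached. The ring sits directly on C7, an atom whose bond to F3 breaks. In the 4-pyridyl member, C7 is bound to the ring carbon opposite the nitrogen. In the 2-pyridyl member, C7 is bound to the ring carbon right beside the nitrogen.

Each reaction gives the same fluorosilane, with F3 on Si6 beside the three hydrogens. The second product is a pyridine ring bearing a vinyl group built from C7 and C5, attached at the ring position its member started with.

Every barrier below is an electronic energy in the gas phase; the geometries come from B3LYP-D3(BJ)/def2-SVP for both levels; which barrier is the lower is said only for gaps over 1.0 kcal/mol; either member's barrier starts from the reactant at its lowest located minimum.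

For the 4-pyridyl member the barrier at B3LYP-D3(BJ)/def2-SVP is 33.5 kcal/mol, for the 2-pyridyl member it is 34.8 kcal/mol; the 4-pyridyl member's is the lower by 1.3 kcal/mol.

At B3LYP-D3(BJ)/def2-TZVP one finds a barrier of 28.5 kcal/mol for the 4-pyridyl member and of 30.0 kcal/mol for the 2-pyridyl member; the gap is 1.5 kcal/mol, and the lower barrier is the 4-pyridyl member's.

Between B3LYP-D3(BJ)/def2-SVP and B3LYP-D3(BJ)/def2-TZVP the two barriers move by -5.0 kcal/mol (the 4-pyridyl member) and -4.8 kcal/mol (the 2-pyridyl member); the gap, the 2-pyridyl member's barrier less the 4-pyridyl member's, goes from +1.3 kcal/mol to +1.5 kcal/mol: a move of 0.2 kcal/mol.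

With 188 pairs of 147 reactions of this class counted, a single barrier moves by a median of 3.0 kcal/mol, the gap of a pair by a median of 0.5 kcal/mol, signs left aside; eight of ten gaps stay within 1.0 kcal/mol; where the gap is called at B3LYP-D3(BJ)/def2-SVP, in 155 pairs, the order holds at B3LYP-D3(BJ)/def2-TZVP in 136, turns in none and is too close to call in 19; this pair is one of those counted.

With a further pair of the class in view, the gap at B3LYP-D3(BJ)/def2-TZVP is estimated as the gap at B3LYP-D3(BJ)/def2-SVP, plus or minus 1.0 kcal/mol in eight cases of ten; the barriers themselves move at least twice as far: 3.0 kcal/mol in the median against 0.5 kcal/mol; the 1.0 kcal/mol comes from the spread of the gaps' moves and says nothing of the error of either level.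

Here the gap moves by 0.2 kcal/mol, which is within the allowance of 1.0 kcal/mol; the 4-pyridyl member has the lower barrier at B3LYP-D3(BJ)/def2-SVP and at B3LYP-D3(BJ)/def2-TZVP alike: the order holds.

How often such an estimate holds was counted on some computed cases of the class; for further cases it may hold less often.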